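Notes to self on the hydrogen shift in `C#C[C:2]1=[CH:3][CH:7]=[CH:6]C[CH2:9]1`. Start with what is drawn. The ring has six members. C2 carries the ethynyl group and is double-bonded to C3; C7 and C6 make up the other double bond, and C3 and C7 are joined by a single bond. C9 is the saturated ring carbon next to C2, and it holds H9. One unlabelled methylene carbon sits between C9 and C6 and takes no part. The product is `C#C[C:2]1=[CH:9]C[CH2:6][CH:7]=[CH:3]1`: the former H9 now sits on C6, and the ethynyl group is still on C2.

Bookkeeping of the bonds. H9-C9 breaks and H9-C6 forms. C9-C2 rises to a double bond, and so does C3-C7. C2-C3 drops to a single bond, and so does C7-C6. So the hydrogen goes from one end of the chain C9, C2, C3, C7, C6 to the other end, and both double bonds move over by one position.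

What would one say from the structures alone? The forecaster pictured H9 bridging C9 and C6 at a single transition state, so it expected one stage with no intermediate. The forecaster reasoned that the ring keeps C9 and C6 apart, so that H9 should have to stretch across the gap at a cost in energy. It thought that the ethynyl group could spread electron density into the framework at the transition state, which should trim the barrier slightly. The forecaster judged reactant and product to be close in energy, so it expected a central transition state. On the sequence, the forecaster argued that the bond being broken should be paid for first, so it expected H9-C9 to change before H9-C6.

Now along the path, from the reactant end. Conventions for everything below: the level is B3LYP-D3(BJ)/def2-SVP in the gas phase and the energies are given in electronic energy, unless something else is named; a barrier is counted from the minimum at the reactant end of the path. Also, the bond orders are of Wiberg's kind, in the IAO basis and the charges are IAO charges.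

Near the start of the stretch, the thing to look at is where H9 stands between its two carbons: at 8% of the stretch of the path in which the bonds change the electronic energy at B3LYP-D3(BJ)/def2-SVP in the gas phase is 21.5 kcal/mol above the minimum at the reactant end of the path, with H9-C6 at 1.99 Å (bond order 0.05), H9-C9 at 1.13 Å (0.86).

Next, the top. For the height of the saddle point the calculation gives a barrier of 44.7 kcal/mol in electronic energy above the minimum at the reactant end of the path at B3LYP-D3(BJ)/def2-SVP in the gas phase. A single-point check on the same geometry returns a barrier of 45.4 kcal/mol in electronic energy above the minimum at the reactant end of the path at ωB97M-V/def2-TZVP//B3LYP-D3(BJ)/def2-SVP in the gas phase. Regarding the height, the blind forecast of 37.0 kcal/mol for the barrier in electronic energy above the minimum at the reactant end of the path at B3LYP-D3(BJ)/def2-SVP in the gas phase lies 7.7 kcal/mol under the calculated value.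

Where on the stretch is that top? The transition state lies at 50% of the stretch of the path in which the bonds change. The blind forecast that the transition state would be central holds: judged by how far the bond changes have come, the transition state is central.

Past the top, look at the same two distances to H9 again: at 71% of the stretch of the path in which the bonds change the electronic energy at B3LYP-D3(BJ)/def2-SVP in the gas phase is 36.3 kcal/mol above the minimum at the reactant end of the path, with H9-C6 at 1.28 Å (bond order 0.72), H9-C9 at 1.73 Å (0.17).

How do the two bonds to H9 stand in sequence? H9-C9 is half changed at 48% of the stretch of the path in which the bonds change, and H9-C6 is half changed at 52% of that stretch. As for the sequence itself, the blind forecast that H9-C9 would change before H9-C6 along the path does not hold: along the path H9-C9 and H9-C6 change together.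

Last item, the shape of the profile as a whole: the forecast that the path would run in one stage holds: the path has a single stage.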